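`[H]\N=[CH:8]/[N+:3](=[C-:5]\C)[C:7](/N)=N/[H]`

We begin with what stands on the board. N3 carries the formal positive charge and holds three carbons. C8 bears one hydrogen and a double bond to an imine nitrogen. C7 bears an amino group and a double bond to a second imine nitrogen. C5 carries the formal negative charge, a methyl group and a double bond to N3. Written out in full, with the reacting atoms labelled, the reaction is `[H]\N=[CH:8]/[N+:3](=[C-:5]\C)[C:7](/N)=N/[H]>>C[C:5]#[N:3].[H]/N=[CH:8]\[C:7](N)=N\[H]`.

On the right we find two molecules. C5 and N3 stay joined and appear as acetonitrile, with a triple bond drawn between them. C7 and C8 appear in the second molecule, joined to each other. Reading across, three bonds are at stake among N3, C7 and C8: C7-C8 forms, N3-C7 breaks and N3-C8 breaks. So two bonds break and one forms, and N3 is left with C5 as its only carbon neighbour. Both imine nitrogens and the amino group stay on their carbons. The drawings leave the timing and the height open, and we take those up as we walk the path.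

Two conventions for the walk. The bond orders are of Wiberg's kind, in the IAO basis and the charges are IAO charges. For the numbers, energies are given in electronic energy at B3LYP-D3(BJ)/def2-SVP in the gas phase, unless something else is named, and a barrier is counted from the minimum at the reactant end of the path.

We look at the three bonds among N3, C7 and C8. At 25% of the stretch of the path in which the bonds change the electronic energy at B3LYP-D3(BJ)/def2-SVP in the gas phase is 44.6 kcal/mol above the minimum at the reactant end of the path, with C7-C8 at 2.40 Å (bond order 0.03), N3-C7 at 1.42 Å (0.97), N3-C8 at 1.98 Å (0.50).

Do these bonds change together or one after the other? Along the path C7-C8 lags behind N3-C8, and along the path N3-C8 changes before N3-C7. Along the path the bonds change in one stage.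

Where does the transition state lie? The transition state comes at 58% of the stretch of the path in which the bonds change.

And how do we class it? Judged by how far the bond changes have come at the transition state, 41% on average (under 40% early, over 60% late), the transition state is central; the per cent of the stretch says where it lies on the way, which is another measure.

How high is that saddle point? The calculation finds a barrier in electronic energy above the minimum at the reactant end of the path at B3LYP-D3(BJ)/def2-SVP in the gas phase that comes to 65.0 kcal/mol. Beside it stands a barrier in electronic energy above the minimum at the reactant end of the path at ωB97M-V/def2-TZVP//B3LYP-D3(BJ)/def2-SVP in the gas phase that comes to 69.9 kcal/mol.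

Now we look again at C7-C8, the new bond, and at N3-C7. At 100% of the stretch of the path in which the bonds change the electronic energy at B3LYP-D3(BJ)/def2-SVP in the gas phase is 2.7 kcal/mol above the minimum at the reactant end of the path, with C7-C8 at 1.52 Å (bond order 0.96), N3-C7 at 2.05 Å (0.11), N3-C8 at 2.61 Å (0.01). The point at 100% of that stretch is not the path's end: its energy stands 38.3 kcal/mol above the minimum at the product end of the path. For the whole step, the calculation has a reaction energy of -35.6 kcal/mol in electronic energy between the minima at the two ends of the path at B3LYP-D3(BJ)/def2-SVP in the gas phase.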